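`C[N-:6][N+:1]#[C:5]C(F)(F)F.C/[CH:2]=[CH:3]/C`

A trifluoromethyl group sits on C5 and a methyl group on N6 of `C[N-:6][N+:1]#[C:5]C(F)(F)F`, where N1 stands between these two atoms. This molecule carries formal charges: minus on N6, plus on N1. The other reactant, `C/[CH:2]=[CH:3]/C`, is an alkene drawn trans, and C2 and C3 each bear a methyl group and a hydrogen. The product is `C[N:6]1[N:1]=[C:5](C(F)(F)F)[C@@H:2](C)[C@@H:3]1C`.

The step drawn here, read from left to right, is a 1,3-dipolar cycloaddition of a nitrile imine to an alkene.

Which bonds are new on the product side? C5-C2 forms, joining the carbon that bears the trifluoromethyl group to one alkene carbon. N6-C3 forms, joining the methyl-bearing nitrogen to the other alkene carbon.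

Which bonds are gone? As drawn, no bond between the labelled atoms is lost outright. C2-C3, double in the alkene, drops to a single bond. C5-N1, drawn triple in the reactant, is drawn double in the product.

What kind of molecule results? The product holds a ring of five atoms, two nitrogens and three carbons, and neither nitrogen carries a formal charge.

How is the product drawn at C2 and C3? Both are stereocentres, each with a defined configuration.

The two levels differ in how the energy is computed, not in the structures: the geometries are those of B3LYP-D3(BJ)/def2-SVP; each reaction energy is taken between the separate, relaxed molecules of the two sides; electronic energies in the gas phase are used throughout.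

This step's reaction energy reads -62.9 kcal/mol at B3LYP/def2-SVP and -71.1 kcal/mol at B3LYP-D3(BJ)/def2-SVP: a shift of -8.2 kcal/mol.

Among the 323 steps counted for this class, the shift has its median at -7.1 kcal/mol; -9.2 kcal/mol to -5.6 kcal/mol holds eight of ten; among those counted, this step lies inside that span.

On a further step of the class, the class's rule gives that step's reaction energy at B3LYP-D3(BJ)/def2-SVP as the one at B3LYP/def2-SVP less 7.1 kcal/mol, usually to within 2.1 kcal/mol, that span's farthest reach from its median; that margin is on the change of level alone.

This step by the rule: -62.9 kcal/mol less 7.1 kcal/mol comes to -70.0 kcal/mol; the value computed at B3LYP-D3(BJ)/def2-SVP is -71.1 kcal/mol; the two values lie 1.1 kcal/mol apart, inside the margin.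

How often such an estimate holds was counted on some computed cases of the class; for further cases it may hold less often.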